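A: Start with the triene `C=C/[C:6](c1cccnc1)=[CH:2]\[CH:8]=[CH:11]/[CH3:9]`. C9 is a methyl carbon bonded to C11, and the chain runs from C11 through C8 and C2 to C6. C6 carries two groups, a pyridyl ring and a vinyl group.

B: The vinyl group has no labels in that drawing.

A: This drawing of the same molecule labels it: `c1cncc(/[C:6]([CH:10]=[CH2:5])=[CH:2]/[CH:8]=[CH:11]\[CH3:9])c1`. The vinyl group is C10 and C5, with C5 as its methylene end. H9 sits on C9.

B: Where can H9 go?

A: Two places. The one-five hydrogen shift to Z-alkene takes it to C6: `C=C/[C:6](c1cccnc1)=[CH:2]\[CH:8]=[CH:11]/[CH3:9]>>C=C[C@H:6](c1cccnc1)/[CH:2]=[CH:8]\[CH:11]=[CH2:9]`. H9-C9 breaks and H9-C6 forms, and C6 keeps both its ring and its vinyl group. The one-seven hydrogen shift to EZ-alkenes takes it to the methylene end of the vinyl group: `c1cncc(/[C:6]([CH:10]=[CH2:5])=[CH:2]/[CH:8]=[CH:11]\[CH3:9])c1>>c1cncc([C:6](=[CH:10]/[CH3:5])/[CH:2]=[CH:8]\[CH:11]=[CH2:9])c1`. Here H9-C9 breaks as well, and H9-C5 forms.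

B: And the rest of the chain?

A: In both drawings C9-C11 rises to a double bond, C11-C8 drops to a single bond, C8-C2 rises to a double bond and C2-C6 drops to a single bond. In the one-seven drawing C6-C10 also rises to a double bond and C10-C5 drops to a single bond.

B: What would one expect from the structures alone?

A: The forecaster pictured the triene as already coiled and judged that C9 would lie close to C5. It reasoned that the one-five path would have to land the hydrogen on the carbon carrying the pyridyl ring. The forecaster thought that this path would also break the conjugation between the ring and the polyene. The one-seven product should keep that conjugation, and some of its stabilisation should already be felt in the transition structure. The forecaster expected that the one-seven path would have the lower barrier, and that the gap could be given as one figure.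

B: Now the barriers.

A: Energies are given in electronic energy at ωB97M-V/def2-TZVP//B3LYP-D3(BJ)/def2-SVP in the gas phase and a barrier is counted from the reactant at its lowest located minimum, unless something else is named. The blind forecast that the one-seven hydrogen shift to EZ-alkenes path would have the lower barrier holds: the barrier in electronic energy above the reactant at its lowest located minimum at ωB97M-V/def2-TZVP//B3LYP-D3(BJ)/def2-SVP in the gas phase on the one-five hydrogen shift to Z-alkene path, 42.5 kcal/mol, is higher than that on the one-seven hydrogen shift to EZ-alkenes path, 27.6 kcal/mol.

B: And the margin?

A: The blind forecast of 6.0 kcal/mol for the gap by which the one-seven hydrogen shift to EZ-alkenes path would lie below the other, both barriers taken in electronic energy above the reactant at its lowest located minimum at ωB97M-V/def2-TZVP//B3LYP-D3(BJ)/def2-SVP in the gas phase, came out 8.9 kcal/mol too small. In the calculation, the barrier in electronic energy above the reactant at its lowest located minimum at ωB97M-V/def2-TZVP//B3LYP-D3(BJ)/def2-SVP in the gas phase of the one-seven hydrogen shift to EZ-alkenes path lies 14.9 kcal/mol below that of the one-five hydrogen shift to Z-alkene path. The one-seven hydrogen shift to EZ-alkenes path is favoured over the one-five hydrogen shift to Z-alkene path, of the paths computed.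

B: Where does each transition state stand?

A: Bond orders are Wiberg bond orders in the IAO basis, at B3LYP-D3(BJ)/def2-SVP. H9-C6 has made 48% of its change in bond order at the transition state of the one-five hydrogen shift to Z-alkene path, and H9-C5 has made 48% of its change in bond order at the transition state of the one-seven hydrogen shift to EZ-alkenes path. H9-C9 and H9-C5 are about equally far along at the transition state of the one-seven hydrogen shift to EZ-alkenes path. The transition state is central in both paths.

B: How do the two paths compare in their bond changes overall?

A: The two paths are about the same in the mean share of their change in bond order that the two forming and breaking bonds have made, the share of its change in bond order that H9-C9 has made and the synchronicity, all at the transition state.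

B: Then look at the products. What differs there?

A: The drawn products part at C6: one carries H9 there, and the other has C6 joined to C10 by a double bond. The reaction energy in electronic energy between the reactant and the product, each at its lowest located minimum at ωB97M-V/def2-TZVP//B3LYP-D3(BJ)/def2-SVP in the gas phase on the one-five hydrogen shift to Z-alkene path, 7.1 kcal/mol, is higher than that on the one-seven hydrogen shift to EZ-alkenes path, 0.8 kcal/mol.

B: And the barriers at the geometry level?

A: The barrier in electronic energy above the reactant at its lowest located minimum at B3LYP-D3(BJ)/def2-SVP in the gas phase on the one-five hydrogen shift to Z-alkene path, 40.9 kcal/mol, is higher than that on the one-seven hydrogen shift to EZ-alkenes path, 21.6 kcal/mol.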